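`C/[C:3](N)=[N:5]/O[CH:1]=[O:7]`

A methyl group and an amino group sit on C3 and a lone hydrogen sits on C1 in this step, `C/[C:3](N)=[N:5]/O[CH:1]=[O:7]>>C[C@:3]1(N)[O:7][C@H:1]2O[N:5]21`. The class of this step gathers steps that start from one molecule, drawn from two public data sets and recomputed alike, in each of which, as here, a carbon-nitrogen bond forms, a carbon-oxygen bond forms, a carbon-nitrogen double bond becomes a single bond and a carbon-oxygen double bond becomes a single bond. In the steps of one class the same bonds change and the same ones share an atom; the members have at most 8 non-hydrogen atoms.

The starting molecule is an open chain. C3 is joined by a double bond to N5, and N5 carries a single oxygen atom that links it to C1. C1 is the carbon of a formyl group, and O7 is the oxygen doubly bonded to it. Read along the chain, the reacting atoms run C3, N5, C1, O7, with the linking oxygen between N5 and C1 and with C3 and O7 at the two ends. The new bond C1-N5 forms across the linking oxygen, and the new bond C3-O7 forms between the two ends. C1-O7 drops to a single bond, and C3-N5 drops to a single bond. At the saddle point, C1, N5, C3 and O7 form a ring of four atoms. The product has two new rings that share the C1-N5 bond: a four-membered ring through C3 and O7, and a three-membered ring through the linking oxygen. C3 now bears the methyl group, the amino group, O7 and N5, and C1 bears its hydrogen, O7, N5 and the linking oxygen.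

Counted from the minimum at the reactant end of the path: electronic energies, gas phase, geometries from B3LYP-D3(BJ)/def2-SVP throughout. This step's barrier reads 53.2 kcal/mol at M06-2X/def2-TZVP and 51.7 kcal/mol at ωB97M-V/def2-TZVP, a move by -1.5 kcal/mol. For that change the class's median is -1.5 kcal/mol over 36 steps computed alike; eight of ten lie between -2.5 kcal/mol and -0.4 kcal/mol; this step lies inside that span. Take the barrier at M06-2X/def2-TZVP of a next step computed alike and add the median of its class; the barrier at ωB97M-V/def2-TZVP should lie within 1.1 kcal/mol of that: the sum lay that near in eight of ten or more of the steps counted. For this step the sum of 53.2 kcal/mol and the median is 51.7 kcal/mol; the barrier at ωB97M-V/def2-TZVP is 51.7 kcal/mol, 0.0 kcal/mol away, within the allowance; without the median the distance is 1.5 kcal/mol. This step is one of the 36 steps counted.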